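Start with the drawing, `CC(=O)O[C:5]([CH:6]=[CH2:9])=[CH2:3].c1coc(C[CH:8]=[O:1])c1>>CC(=O)O[C:5]1=[CH:6][CH2:9][O:1][C@@H:8](Cc2ccco2)[CH2:3]1`, and read what sits on the reacting atoms. The diene `[CH2:9]=[CH:6][C:5](=[CH2:3])OC(C)=O` carries its ester group on C5, right beside the methylene end C3, and its other end is the methylene C9, joined to C6. The aldehyde `[O:1]=[CH:8]Cc1ccco1` offers C8 and O1, and C8 bears a methylene that holds a 2-furyl ring. What has to happen? C3-C8 forms and C9-O1 forms, so a ring of six atoms closes. In the same step C5-C6 rises to a double bond, and C3-C5, C6-C9 and C8-O1 each drops to a single bond.

Now the one change. The second aldehyde is `[O:1]=[CH:8]Cc1ccoc1`: the same chain, with a 3-furyl ring in place of the 2-furyl ring. Where does that change sit? Away from the reacting atoms: the ring is joined to the methylene, and the methylene to C8.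

What would you make of that from the structures alone? The forecaster reasoned that the saturated methylene would break any conjugation between ring and carbonyl. It reasoned that a ring oxygen on the attachment carbon should pull electrons by induction a little more strongly in the 2-furyl ring. That pull should make the carbonyl carbon very slightly more electrophilic in the 2-furyl member. The forecaster thought that both rings could lean toward the diene about equally well. The forecaster expected the two barriers to come out about the same, with a slight edge to the 2-furyl member.

What follows is electronic energy at ωB97M-V/def2-TZVP on geometries from B3LYP-D3(BJ)/def2-SVP in the gas phase, with each barrier counted from the separated molecules, wherever nothing else is named. The blind forecast that the two barriers would come out about the same does not hold: the barrier in electronic energy above the separated molecules at ωB97M-V/def2-TZVP//B3LYP-D3(BJ)/def2-SVP in the gas phase for the 3-furyl member, 21.4 kcal/mol, is higher than that for the 2-furyl member, 19.0 kcal/mol. On the size of the gap, the blind forecast of 0.3 kcal/mol for the gap between the two barriers in electronic energy above the separated molecules at ωB97M-V/def2-TZVP//B3LYP-D3(BJ)/def2-SVP in the gas phase came out 2.1 kcal/mol too small. With the ring oxygen moved, the barrier in electronic energy above the separated molecules at ωB97M-V/def2-TZVP//B3LYP-D3(BJ)/def2-SVP in the gas phase of the 3-furyl member lies 2.4 kcal/mol above that of the 2-furyl member.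

Now look inside each transition state. The bond orders are of Wiberg's kind, in the IAO basis and the charges are IAO charges, at B3LYP-D3(BJ)/def2-SVP. Start from C8, the carbon that carries the arm: its new bond is C3-C8, and the other new bond is C9-O1. How do these two stand to each other in each member? C3-C8 is further along than C9-O1 at the transition state of the 2-furyl member, and at the transition state of the 3-furyl member, C9-O1 is less advanced than C3-C8. And what of the lengths of those two bonds, and the charges on the four atoms that carry them? The two members are about the same in the C3-C8 distance, the C9-O1 distance, the charge on C3, the charge on C9, the charge on C8 and the charge on O1, all at the transition state. Where on the path does each saddle point stand? The transition state is central in both members.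

Where does the step end? The 2-furyl member gives `CC(=O)OC1=CCO[C@@H](Cc2ccco2)C1`, and the 3-furyl member gives `CC(=O)OC1=CCO[C@@H](Cc2ccoc2)C1`. The reaction energy in electronic energy between the separate, relaxed molecules of the two sides at ωB97M-V/def2-TZVP//B3LYP-D3(BJ)/def2-SVP in the gas phase for the 2-furyl member, -28.7 kcal/mol, is higher than that for the 3-furyl member, -31.1 kcal/mol. One last look at the two barriers: the barrier in electronic energy above the separated molecules at B3LYP-D3(BJ)/def2-SVP in the gas phase for the 3-furyl member, 15.5 kcal/mol, is higher than that for the 2-furyl member, 13.9 kcal/mol.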